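Let us put the two partners on the board and read off what sits on the reacting atoms. In `CC/[CH:5]=[N+:8](/C)[O-:2]`, C5 carries an ethyl group and one hydrogen and is double-bonded to N8. N8 carries a methyl group and a formal positive charge, and O2, attached to N8, carries the formal negative charge. In `C[C:6](CO)=[CH2:9]`, the double bond runs from C6 to C9. C9 is a bare methylene end, while C6 holds a methyl group and a hydroxymethyl group. We write the whole step across the board as `CC/[CH:5]=[N+:8](/C)[O-:2].C[C:6](CO)=[CH2:9]>>CC[C@@H:5]1[N:8](C)[O:2][CH2:9][C@@:6]1(C)CO`.

The step drawn here, read from left to right, is a 1,3-dipolar cycloaddition of a nitrone to an alkene.

Now we read across the arrow. C5-C6 forms and O2-C9 forms, and these two new bonds close a ring of five atoms in `CC[C@@H:5]1[N:8](C)[O:2][CH2:9][C@@:6]1(C)CO`: C5, N8, O2, C9 and C6. C5-N8 drops to a single bond, and C6-C9 drops to a single bond. The formal charges on N8 and O2 are gone from the drawing on the right. C5 keeps its ethyl group, N8 its methyl group, and C6 its two carbon substituents. The path we follow is the exo one, with the methyl group on C6 as the reference group.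

We need some ground rules for the numbers: the level is B3LYP-D3(BJ)/def2-SVP in the gas phase, the energies are given in electronic energy and a barrier is counted from the complex of the two partners, unless something else is named. For the bonds, by bond order is meant the Wiberg bond order in the IAO basis, by charge the IAO charge.

Our eyes go to C5-C6 and O2-C9. Once 1% of the stretch of the path in which the bonds change lies behind, the electronic energy at B3LYP-D3(BJ)/def2-SVP in the gas phase has come to 8.6 kcal/mol above the complex of the two partners; C5-C6 measures 2.76 Å (bond order 0.05), O2-C9 measures 2.50 Å (0.07).

Where does the transition state lie? The transition state lies at 51% of the stretch of the path in which the bonds change. The climb to that saddle point comes out in the calculation as a barrier of 22.5 kcal/mol in electronic energy above the complex of the two partners at B3LYP-D3(BJ)/def2-SVP in the gas phase. Right beside it we write a barrier of 26.6 kcal/mol in electronic energy above the complex of the two partners at ωB97M-V/def2-TZVP//B3LYP-D3(BJ)/def2-SVP in the gas phase.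

How far have the bond changes come at that saddle point? Judged by how far the bond changes have come at the transition state, 43% on average (under 40% early, over 60% late), the transition state is central; the per cent of the stretch says where it lies on the way, which is another measure.

Do C5-C6 and O2-C9 change together or one after the other? Along the path C5-C6 and O2-C9 change together.

Which of the two has come further at the transition state? At the transition state, C5-C6 and O2-C9 are about equally far along.

We return to C5-C6 and O2-C9 on the far side of the saddle point. Once 74% of the stretch of the path in which the bonds change lies behind, the electronic energy at B3LYP-D3(BJ)/def2-SVP in the gas phase has come to 14.7 kcal/mol above the complex of the two partners; C5-C6 measures 1.92 Å (bond order 0.72), O2-C9 measures 1.79 Å (0.71).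

The point at 74% of that stretch is not the path's end: its energy stands 31.2 kcal/mol above the minimum at the product end of the path. The calculation gives a reaction energy of -16.5 kcal/mol in electronic energy between the minima at the two ends of the path at B3LYP-D3(BJ)/def2-SVP in the gas phase.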